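`CC(C)[N:4]=[N+:9]=[N-:3].C[C:1](C)=[CH2:5]`

Start with the ring. Five atoms take part: N4, N9 and N3 of the azide, C1 and C5 of the alkene. Written out, the reaction is `CC(C)[N:4]=[N+:9]=[N-:3].C[C:1](C)=[CH2:5]>>CC(C)[N:4]1[N:9]=[N:3][CH2:5][C:1]1(C)C`. The azide `CC(C)[N:4]=[N+:9]=[N-:3]` carries an isopropyl group on N4, with N9 in the middle of the nitrogen chain and N3 at its open end. The alkene `C[C:1](C)=[CH2:5]` has two methyl groups on C1, and C5 is a plain methylene end.

In the product `CC(C)[N:4]1[N:9]=[N:3][CH2:5][C:1]1(C)C` the substituted nitrogen N4 is joined to the carbon C1 that bears the two methyl groups, and the end nitrogen N3 is joined to the methylene carbon C5. Two bonds form: N4-C1 is a new bond, and N3-C5 is a new bond as well. Inside the partners, C1-C5 drops to a single bond, and N4-N9 drops to a single bond. The ring of the drawn product has five members, with one nitrogen-nitrogen double bond left in it.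

That much can be read from the drawings. What is open is this. How high is the climb? Where on the way does the top lie? How far has each of the two new bonds come at a given point? And does the ring close in one go, or is there a stop on the way?

Some conventions are needed to talk about any of this. For the energies, the level is B3LYP-D3(BJ)/def2-SVP in the gas phase and the energies are given in electronic energy, unless something else is named; a barrier is counted from the complex of the two partners. For the bonds, the bond orders are of Wiberg's kind, in the IAO basis.

On the question of a stop on the way, the path has a single stage. There is then one top to look for, and the calculation puts it as follows: the transition state comes at 43% of the stretch of the path in which the bonds change. In terms of the bonds, judged by how far the bond changes have come, the transition state is early.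

The height of that top is what a synthetic chemist asks about next. The path itself shows a 19.9 kcal/mol barrier in electronic energy above the complex of the two partners at B3LYP-D3(BJ)/def2-SVP in the gas phase. Energies recomputed on the same geometries yield a 25.2 kcal/mol barrier in electronic energy above the complex of the two partners at ωB97M-V/def2-TZVP//B3LYP-D3(BJ)/def2-SVP in the gas phase.

Now walk along the path and watch the two contacts, nitrogen to carbon, at either side of the ring. A place just past the top is worth a look, where the two distances and their bond orders can be set side by side: 49% into the stretch of the path in which the bonds change, the electronic energy at B3LYP-D3(BJ)/def2-SVP in the gas phase stands at 19.5 kcal/mol above the complex of the two partners; N4-C1 is 2.14 Å long (bond order 0.35), N3-C5 is 2.04 Å long (0.48).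

How far along does each new bond reach the middle of its own change? For the bond at the methylene end, N3-C5 is half changed at 51% of the stretch of the path in which the bonds change. For the bond at the carbon with the two methyl groups, N4-C1 is half changed at 59% of that stretch.

What remains is the product end of the stretch. The things to look at there are the same two distances, how close their bond orders stand to that of a single bond, and where the energy lies relative to the starting complex: 97% into the stretch of the path in which the bonds change, the electronic energy at B3LYP-D3(BJ)/def2-SVP in the gas phase stands at 10.3 kcal/mol below the complex of the two partners; N4-C1 is 1.66 Å long (bond order 0.84), N3-C5 is 1.52 Å long (0.97).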